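How far have the forming bonds of the step `COC(=O)C[C:9]#[N+:3][S-:1].C[C:7]#[C:4]C(F)(F)F>>COC(=O)C[c:9]1[n:3][s:1][c:4](C(F)(F)F)[c:7]1C` come at its saddle point, and where does that place this step among others of its class?

Two bonds have to be made, C9-C7 and S1-C4, and the step breaks none outright. C9-C7 forms between the nitrile carbon of the one molecule and the methyl-bearing alkyne carbon of the other. S1-C4 forms between the terminal sulfur of the one molecule and the alkyne carbon that bears the trifluoromethyl group. C9-N3 and C7-C4 stay in place, each drawn as a triple bond on the left and as a ring bond on the right.

The step drawn here, read from left to right, is a 1,3-dipolar cycloaddition of a nitrile sulfide to an alkyne.

The nitrile sulfide offers a chain of three atoms, C9, N3 and S1. C9 is triple-bonded to N3, and N3 is singly bonded to S1. The formal positive charge stands on N3 and the formal negative charge on S1. S1 is the end of the chain and carries nothing else, and N3 carries no substituent. C9 bears a methylene group, and the other carbon bond of that methylene group goes to the carbonyl carbon of a methyl ester. The ester group therefore stands one carbon away from C9 and has no atom among those that react.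

The alkyne is a chain of two triply bonded carbons, C7 and C4, with a different group on each. C7 bears a methyl group. C4 bears a trifluoromethyl group, so three fluorines sit on the carbon next to C4. The pairing as drawn joins the methyl-bearing end to C9 and the trifluoromethyl-bearing end to S1.

The product is an isothiazole, a five-membered ring of three carbons, one nitrogen and one sulfur, and it carries no formal charge as drawn. No atom of either molecule is lost. Going round the ring, the order of atoms is S1, N3, C9, C7, C4, and C4 closes back onto S1. The methylene group with its ester stays on C9, the methyl group on C7 and the trifluoromethyl group on C4.

Energies are electronic, at B3LYP-D3(BJ)/def2-SVP in the gas phase, counted from the complex of the two partners; how far a bond has come means the share made of its change in Wiberg bond order between the path's two ends. This step's barrier is 19.4 kcal/mol and its reaction energy -70.4 kcal/mol. The saddle point in numbers: C9-C7 2.41 Å (bond order 0.20) and S1-C4 2.69 Å (bond order 0.21). The 205 steps of its class, computed alike, have a median of 18% for how far the two forming bonds have come at the saddle point, and eight of ten lie between 16% and 20%; here it is 17% on the mean: this step lies at the lower edge of that span, within a point of its end. Up to a reaction energy of -75.4 kcal/mol, their median, these steps make up the more downhill half, with saddle points at a median of 17%; the other half at 19%: in this class the bonds have come less far at the saddle points of the more downhill steps; this step is of the less downhill half. Three classes computed alike, in the order of their median reaction energies, each with that median and with the median of how far the bonds have come at its saddle points: this step's class, 205 steps: -75.4 kcal/mol, 18%; a 1,3-dipolar cycloaddition of a nitrone to an alkene, 415 steps: -20.9 kcal/mol, 39%; a cheletropic loss of carbon monoxide from a cyclic ketone to a diene, 333 steps: +28.4 kcal/mol, 58%. Eight of ten or more of the steps of this step's class keep within 2 points of its median; allow for as much on a next step of the class; less far the more downhill that next step is. With the geometries unchanged, a better level, ωB97M-V/def2-TZVP, gives this step a reaction energy of -79.9 kcal/mol. At ωB97M-V/def2-TZVP the median reaction energy for this step's class would be about -83 kcal/mol in place of -75.4 kcal/mol.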